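`O=c1o[cH:3][cH:7][cH:6][c:8]1F.C1CC1[C:5]#[CH:1]>>O=C1O[C@@H:3]2[CH:7]=[CH:6][C@@:8]1(F)[CH:1]=[C:5]2C1CC1`

`O=c1o[cH:3][cH:7][cH:6][c:8]1Cl.C1CC1[C:5]#[CH:1]>>O=C1O[C@H:3]2[CH:7]=[CH:6][C@:8]1(Cl)[CH:1]=[C:5]2C1CC1`

Read from left to right, both reactions drawn here are of one class: each is a Diels-Alder reaction of a 2-pyrone with an alkyne.

One atom differs between the two: C8 of the pyrone carries fluorine in the fluoro member and chlorine in the chloro member, and the rest is drawn alike. The pyrone is a six-membered ring of five carbons and one oxygen, with the carbonyl carbon between that ring oxygen and C8. The diene runs C3, C7, C6, C8, and C3 is bonded to the ring oxygen. The alkyne partner is the same in both members: C1 is the terminal carbon with its hydrogen, and C5 carries the cyclopropyl group.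

Two bonds form, C8-C1 and C3-C5, and no bond breaks as drawn. C6-C7 rises to a double bond, C8-C6 and C7-C3 drop to single bonds, and C1-C5, a triple bond in the alkyne, is a double bond in the product. The halogen sits directly on a reacting atom: C8 gains the bond to C1 and keeps its halogen. Each product is a bridged bicycle with C3 and C8 as bridgeheads, joined by three bridges of two atoms each: C6-C7, C1-C5, and the ring oxygen with the carbonyl carbon.

The energies at both levels rest on the geometries optimised at B3LYP-D3(BJ)/def2-SVP; electronic energy and the gas phase hold for every barrier here; which barrier is the lower is said only for gaps over 1.0 kcal/mol; a barrier means, for both members, the height above the separated molecules. The fluoro member comes to a barrier of 26.1 kcal/mol at B3LYP/def2-SVP, the chloro member to one of 27.6 kcal/mol; the fluoro member's is the lower by 1.5 kcal/mol. The fluoro member's barrier stands at 17.4 kcal/mol and the chloro member's at 18.3 kcal/mol at B3LYP-D3(BJ)/def2-SVP: the two lie 0.9 kcal/mol apart, too close to call. Set against B3LYP/def2-SVP, B3LYP-D3(BJ)/def2-SVP moves the fluoro member's barrier by -8.7 kcal/mol and the chloro member's by -9.3 kcal/mol: the gap (the chloro member's barrier less the fluoro member's) goes from +1.5 kcal/mol to +0.9 kcal/mol and so moves by 0.6 kcal/mol. Taking the counted pairs of the class together, 533 pairs of 315 reactions, barriers move by 9.3 kcal/mol in the median, gaps by 0.9 kcal/mol, each taken without its sign; in eight of ten pairs the gap moves by 2.0 kcal/mol at most; of the 329 pairs whose gap is called at B3LYP/def2-SVP, the order is kept at B3LYP-D3(BJ)/def2-SVP by 238, turned round by 6 and too close to call for 85; this pair is one of those counted. If a further pair of this class is in question, the gap at B3LYP/def2-SVP carries over to B3LYP-D3(BJ)/def2-SVP as it is, within 2.0 kcal/mol in eight cases of ten; the barriers themselves move at least twice as far: 9.3 kcal/mol in the median against 0.9 kcal/mol; these numbers leave aside how near either level comes to the truth. This pair's gap moves by 0.6 kcal/mol, within the 2.0 kcal/mol that eight of ten keep; the order of the two is called at B3LYP/def2-SVP and too close to call at B3LYP-D3(BJ)/def2-SVP.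

How often such an estimate holds was counted on some computed cases of the class; for further cases it may hold less often.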